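Question: follow the rearrangement `[H]/N=[C:8](\C)[CH:1](C(=C)O)/[C-:7]=[O+:3]/[H]>>[H]/N=[C:8](C)/[C:7]([OH:3])=[CH:1]\C(=C)O` along its computed path and say where the transition state lies, how high the barrier is, and where the two carbon-carbon bonds stand on the way.

Begin at the reactant end, with `[H]/N=[C:8](\C)[CH:1](C(=C)O)/[C-:7]=[O+:3]/[H]` as drawn. C1 is a carbon with one hydrogen and three carbon neighbours: the imine carbon C8, which also carries a methyl group; the carbon of the enol group; and C7. C7 is drawn with a negative formal charge and a double bond to O3, and O3 bears a hydrogen and a positive formal charge. C7 has no bond to C8 here. In the product `[H]/N=[C:8](C)/[C:7]([OH:3])=[CH:1]\C(=C)O` the imine carbon C8 is attached to C7, O3 is a plain hydroxyl oxygen, and C1 keeps its hydrogen and its enol group.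

Reading the two drawings against each other gives the list of changes. C7-C8 forms. C8-C1 breaks. C7-O3 drops to a single bond. C7-C1 rises to a double bond. The imine group thus moves from one carbon to its neighbour, and C1, C7 and C8 make up a three-membered ring at the transition state, with C7-O3 outside that ring.

Three things are open. Where do C7 and C8 stand at the beginning of the stretch in which the bonds change? Where on that stretch is the transition state, and how high is it? Does the path run through in one go?

Two conventions are needed for the answers: bond orders are Wiberg bond orders in the IAO basis and charges are IAO charges, and the level is B3LYP-D3(BJ)/def2-SVP in the gas phase and the energies are given in electronic energy, unless something else is named; a barrier is counted from the minimum at the reactant end of the path.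

Look at the distance between C7 and C8 and at the bond that holds C8 to C1. The calculation finds that at 1% of the stretch of the path in which the bonds change the electronic energy at B3LYP-D3(BJ)/def2-SVP in the gas phase is 6.4 kcal/mol above the minimum at the reactant end of the path, with C7-C8 at 2.24 Å (bond order 0.07), C8-C1 at 1.54 Å (0.93).

Next, look for the top of the profile. Here the transition state lies at 41% of the stretch of the path in which the bonds change, and judged by how far the bond changes have come, the transition state is central. At that place, at 41% of the stretch of the path in which the bonds change the electronic energy at B3LYP-D3(BJ)/def2-SVP in the gas phase is 23.0 kcal/mol above the minimum at the reactant end of the path, with C7-C8 at 1.81 Å (bond order 0.52), C8-C1 at 1.75 Å (0.61).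

For the progress of each carbon-carbon bond taken by itself, C7-C8 is half changed at 42% of the stretch of the path in which the bonds change, and C8-C1 is half changed at 50% of that stretch.

On the shape of the profile, the path runs in one stage.

The height of the top is a 23.0 kcal/mol barrier in electronic energy above the minimum at the reactant end of the path at B3LYP-D3(BJ)/def2-SVP in the gas phase. A single-point energy on the same geometries yields a 25.9 kcal/mol barrier in electronic energy above the minimum at the reactant end of the path at ωB97M-V/def2-TZVP//B3LYP-D3(BJ)/def2-SVP in the gas phase.

What remains is the product end, where the same two distances are to be read again: at 99% of the stretch of the path in which the bonds change the electronic energy at B3LYP-D3(BJ)/def2-SVP in the gas phase is 19.3 kcal/mol below the minimum at the reactant end of the path, with C7-C8 at 1.49 Å (bond order 1.02), C8-C1 at 2.23 Å (0.08).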